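In the step `C/[N:2]=[C:6](\N)[CH:1](O)[C:9](=O)O>>C[N:2]([C:9](=O)O)/[C:6](N)=[CH:1]\O`, a methyl group sits on N2, an amino group sits on C6, and C1 bears a hydroxyl group and one hydrogen next to C9, the carbon of a carboxyl group. Its class: steps of two public data sets, computed anew, in which bonds between the same elements form, break and change their order in the same pattern. The reactant is an open chain with no ring. Its backbone runs from N2 through C6 and C1 to C9: N2 and C6 share a double bond, while C1-C6 and C1-C9 are single bonds. C1 carries four different groups, and the drawing assigns it no configuration. C6 has three neighbours: N2, C1 and the amino nitrogen. Besides C1, C9 carries a doubly bonded oxygen and a hydroxyl group. N2 bears no hydrogen as drawn, and the methyl group and the amino group stand on the same side of its double bond.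

The carboxyl group changes its point of attachment: C1-C9 breaks and a new bond C9-N2 forms, so the group passes from carbon to nitrogen. C1-C6 rises to a double bond, and C6-N2 drops to a single bond. At the saddle point the reacting atoms C1, C6, N2 and C9 form a ring of four atoms. The step as drawn moves no hydrogen: the hydrogen and hydroxyl group on C1, the amino group on C6, the methyl group on N2 and the hydroxyl group on C9 all stay where they stand. In the product, N2 bears three carbons, and N2 and the hydroxyl oxygen on C1 stand on the same side of the new double bond as drawn.

Electronic energies in the gas phase, barriers from the minimum at the reactant end of the path; both levels on geometries from B3LYP-D3(BJ)/def2-SVP. This step's barrier is 53.8 kcal/mol at M06-2X/def2-TZVP and 53.4 kcal/mol at ωB97M-V/def2-TZVP: it moves by -0.4 kcal/mol. Over 282 steps of the class, computed alike, that change has a median of -0.1 kcal/mol; its middle eight tenths run from -0.8 kcal/mol to +1.0 kcal/mol: this step lies inside that span. A small median move, -0.1 kcal/mol: what counts on a next step of this class computed alike is the allowance, 1.1 kcal/mol around the barrier at M06-2X/def2-TZVP with the median added: it held in eight of ten or more of these steps. This step's own sum, 53.7 kcal/mol, misses its barrier at ωB97M-V/def2-TZVP by 0.3 kcal/mol: within the allowance; with nothing added the two barriers lie 0.4 kcal/mol apart; this step is itself among the 282 steps counted.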